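In the diene `[CH2:3]=[CH:5][C:1](=[CH2:7])Br` a bromine sits on C1, one of the two inner carbons, while C5 carries only hydrogen and the termini C3 and C7 are methylene ends. In the dienophile `[CH2:2]=[C:6](Br)C=O` the carbon C6 bears both a bromine and the aldehyde group, and C2 is a methylene end. The product `O=C[C@:6]1(Br)[CH2:3][CH:5]=[C:1](Br)[CH2:7][CH2:2]1` is a six-membered ring. The bonds C3-C6 and C7-C2 form, C5-C1 rises to a double bond, and C3-C5, C1-C7 and C6-C2 each drop to a single bond. The saddle point treated is the exo one, with a ring of six reacting atoms.

The forecaster reasoned that the aldehyde group would pull electron density from the reacting double bond and make the addition easier. It reasoned that the bromine on C6 would add somewhat to this pull, and that the bromine on C1 should disturb the diene only weakly. The barrier was therefore expected to lie a little under that of an unsubstituted pair. For the reaction energy, the forecaster argued that trading two pi bonds for two sigma bonds should release much energy. It thought that part of this gain would be given back at the fully substituted C6, and that the loss of conjugation between aldehyde and alkene would cost some as well.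

A convention comes before the energies: barriers are counted from the separated molecules; unless something else is named they are given in electronic energy, in the gas phase, at ωB97M-V/def2-TZVP//B3LYP-D3(BJ)/def2-SVP. For this saddle point the calculation gives a 16.4 kcal/mol barrier in electronic energy above the separated molecules at ωB97M-V/def2-TZVP//B3LYP-D3(BJ)/def2-SVP in the gas phase. The blind forecast of 17.0 kcal/mol for the barrier in electronic energy above the separated molecules at ωB97M-V/def2-TZVP//B3LYP-D3(BJ)/def2-SVP in the gas phase came out 0.6 kcal/mol too high, which counts as a hit. On the energy of the whole step, the blind forecast of -38.0 kcal/mol for the reaction energy in electronic energy between the separate, relaxed molecules of the two sides at ωB97M-V/def2-TZVP//B3LYP-D3(BJ)/def2-SVP in the gas phase came out 12.2 kcal/mol too high.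

The same saddle point carries other values in other kinds of energy. With vibrations included, going from electronic energy to electronic energy with zero-point energy at B3LYP-D3(BJ)/def2-SVP in the gas phase raises the barrier, counted from the separated molecules, by 1.6 kcal/mol. For the thermal correction, going from electronic energy to enthalpy at B3LYP-D3(BJ)/def2-SVP in the gas phase raises the barrier, counted from the separated molecules, by 1.2 kcal/mol. The free energy of activation is the difference in free energy between the transition state and the chosen starting point, enthalpy and entropy both counted at a stated temperature and standard state. In its harmonic form the climb amounts to a 30.9 kcal/mol barrier in free energy (harmonic, 1 atm) above the separated molecules at ωB97M-V/def2-TZVP//B3LYP-D3(BJ)/def2-SVP in the gas phase. A different handling of the soft vibrations leads to a 31.8 kcal/mol barrier in free energy (low modes after Grimme, 1 atm) above the separated molecules at ωB97M-V/def2-TZVP//B3LYP-D3(BJ)/def2-SVP in the gas phase. Changing the standard state of that quantity yields a 29.9 kcal/mol barrier in free energy (low modes after Grimme, 1 M) above the separated molecules at ωB97M-V/def2-TZVP//B3LYP-D3(BJ)/def2-SVP in the gas phase.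

The remaining choice is the starting point of the count. Taken from the other zero, the same saddle point has an 18.4 kcal/mol barrier in electronic energy above the complex of the two partners at ωB97M-V/def2-TZVP//B3LYP-D3(BJ)/def2-SVP in the gas phase.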